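On seeing the structures, the forecaster thought of a bimolecular elimination along the anti path. Look at what is drawn: `[SH-:7].C[C@H:8]([CH3:3])[Br:4]>>[SH2:7].C[CH:8]=[CH2:3].[Br-:4]`. An anion carrying sulfur meets a secondary bromide. S7-H3 forms, H3-C3 breaks, C8-Br4 breaks, and propene is left with a free bromide ion.

How did the reasoning go from there? The forecaster judged the sulfur anion to be a soft base of limited strength, and it reasoned that such a base would not pull the proton across before the remainder of the molecule responded. The forecaster pictured bromide as a very good leaving group on a carbon whose methyl group could support positive charge. It reasoned that a polar medium would accommodate the departing bromide and should encourage the stretching of the bond to bromine. You would therefore expect that bond to be stretched beyond its ordinary length at the saddle point. The sulfur-hydrogen distance was expected to be still above its final bonded value, since the forecaster thought the proton would have moved only part of the way. The forecaster also argued that the medium would stabilise the free anion, so that bringing it up to the hydrogen should add to the cost of the climb. Weighing all the bond changes, the forecaster concluded that the transition state would be central.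

Now to the calculation, and names come before numbers: partner A is `[SH-:7]`, which bears S7, and partner B is `C[CH:8]([CH3:3])[Br:4]`, which bears H3, C3, Br4 and C8. What does the optimised saddle point look like? Its shape is anti, with an angle H3-C3-C8-Br4 of -173° at the transition state and an angle S7-H3-C3 of 170° at the transition state. Start with the proton's new partner: the optimised structure has S7-H3 at 1.88 Å at the transition state. The forecast of 1.70 Å for S7-H3 is 0.18 Å shorter than the calculated value. The proton itself is found with H3-C3 at 1.11 Å at the reactant end of the path and H3-C3 at 1.27 Å at the transition state. What about the leaving group? The computed path starts with C8-Br4 at 2.03 Å at the reactant end of the path and reaches C8-Br4 at 2.89 Å at the transition state. For this distance, the forecast of 2.45 Å for C8-Br4 is 0.44 Å shorter than the calculated value.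

How high is the climb? A convention is needed here: barriers are counted from the separated molecules; the geometries were optimised in that medium too; unless something else is named they are given in electronic energy, in a conductor-like polarizable continuum model of acetonitrile, at ωB97X-D/def2-TZVP//B3LYP-D3(BJ)/ma-def2-SVP (no p functions on hydrogen). You can take the climb apart into distortion and interaction: the 0.0 kcal/mol of electronic energy to distort partner A, the 28.0 kcal/mol of electronic energy to distort partner B and the electronic interaction energy of -12.2 kcal/mol between them add up to the barrier of 15.8 kcal/mol in electronic energy above the separated molecules at B3LYP-D3(BJ)/ma-def2-SVP (no p functions on hydrogen) in a conductor-like polarizable continuum model of acetonitrile. At the level used for the final energies, the calculation gives a barrier of 20.3 kcal/mol in electronic energy above the separated molecules at ωB97X-D/def2-TZVP//B3LYP-D3(BJ)/ma-def2-SVP (no p functions on hydrogen) in a conductor-like polarizable continuum model of acetonitrile. As to the height, the blind forecast of 21.0 kcal/mol for the barrier in electronic energy above the separated molecules at ωB97X-D/def2-TZVP//B3LYP-D3(BJ)/ma-def2-SVP (no p functions on hydrogen) in a conductor-like polarizable continuum model of acetonitrile lies 0.7 kcal/mol over the calculated value and counts as a hit.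

How far along is each bond at that point? One more definition: by bond order is meant the Wiberg bond order in the IAO basis, by charge the IAO charge, at B3LYP-D3(BJ)/ma-def2-SVP (no p functions on hydrogen). In the calculation, S7-H3 has covered 33% of the way to its product bond order at the transition state, and H3-C3 has covered 39% of the way to its product bond order. For the bond to bromine, C8-Br4 has covered 80% of the way to its product bond order. The three can be pooled: on average the three forming and breaking bonds stand at 51% of their change in bond order. On the position of the saddle point along the path, the blind forecast that the transition state would be central holds: the saddle point is central.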